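Notes to self, structures first, starting with the groups on and next to the reacting atoms: `COC[N:9]=[N+:8]=[N-:3].C1[CH:1]=[CH:2]1>>COC[N:9]1[N:8]=[N:3][C@@H:2]2C[C@H:1]12`. As drawn, from left to right, this step is a 1,3-dipolar cycloaddition of an azide to an alkene. The left partner is methoxymethyl azide. N9 carries the methoxymethyl group: a methylene carbon bonded straight to N9, and on that methylene an oxygen with a methyl group. N9 is the one azide nitrogen with a carbon on it. N8 is the middle nitrogen and carries the formal plus charge; N3 is the terminal nitrogen, with the formal minus charge and no substituent. The right partner is cyclopropene, a three-membered carbon ring. C1 and C2 are its two alkene carbons, each with one hydrogen, and the third ring atom is an unlabelled methylene bonded to both. Neither alkene carbon has any other substituent, so only the labels tell C1 from C2.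

Now the changes. Two bonds form: N9-C1 and N3-C2. N9-N8 drops to a single bond, and C1-C2 drops to a single bond. Between N8 and N3 the drawing has a double bond on both sides of the arrow. At the saddle point the reacting atoms N9, N8, N3, C2 and C1 form a ring of five atoms.

The product has a new five-membered ring of three nitrogens and two carbons, fused to the three-membered carbon ring along C1-C2. N9 now bears the methoxymethyl group, N8 and C1; C1 and C2 each keep their hydrogen and the ring methylene, and the drawing gives both a defined stereocentre. The formal charges are gone.

Electronic energies in the gas phase, barriers from the separated molecules; both levels on geometries from B3LYP-D3(BJ)/def2-SVP. 16.1 kcal/mol at M06-2X/def2-TZVP, 14.2 kcal/mol at ωB97M-V/def2-TZVP: this step's barrier moves by -1.9 kcal/mol between the two. Its class, 443 steps computed alike, has a median of -2.4 kcal/mol for that change, with eight of ten from -2.7 kcal/mol to -1.9 kcal/mol: this step lies at the upper edge of that span. For a next step of this class computed alike: add the class's median to the barrier at M06-2X/def2-TZVP and allow for 0.5 kcal/mol: so near the sum came to the barrier at ωB97M-V/def2-TZVP in eight of ten or more of these steps. For this step too the sum came within the allowance: 13.7 kcal/mol, 0.5 kcal/mol from its barrier at ωB97M-V/def2-TZVP.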